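At the reacting atoms of `[CH:9]#[N+:1][CH2-:2].Clc1ccccc1C[C:7]#[CH:5]>>Clc1ccccc1C[C:7]1=[CH:5][CH:9]=[N:1][CH2:2]1`, C9 carries one hydrogen, C2 two hydrogens, C5 one hydrogen, and C7 a methylene group leading to a chlorinated benzene ring. As drawn, from left to right, this step is a 1,3-dipolar cycloaddition of a nitrile ylide to an alkyne. In `[CH:9]#[N+:1][CH2-:2]` the chain runs C9, N1, C2: a triple bond joins C9 to N1, and N1, with a formal positive charge, is singly bonded to C2, which has the formal negative charge. In `[CH:5]#[C:7]Cc1ccccc1Cl` C5 and C7 are the two carbons of a triple bond at the end of the chain; the methylene group on C7 is attached to the benzene ring, and chlorine stands on the ring carbon next to that attachment. The product `Clc1ccccc1C[C:7]1=[CH:5][CH:9]=[N:1][CH2:2]1` is an uncharged five-membered ring of four carbons and one nitrogen, with a single substituent, the chlorophenylmethyl group. Two bonds are new on the product side: C9-C5 joins the methine end of the ylide to the hydrogen-bearing alkyne carbon, and C2-C7 joins the methylene end of the ylide to the substituted alkyne carbon. As drawn, no bond breaks. C5-C7 is a double bond in the product, and the carbon-nitrogen bond drawn triple in the ylide is drawn double there. Each reaction energy is taken between the separate, relaxed molecules of the two sides; one set of geometries, optimised at B3LYP-D3(BJ)/def2-SVP, serves both levels; the energies are electronic, in the gas phase. At B3LYP-D3(BJ)/def2-SVP this step's reaction energy is -93.5 kcal/mol; at ωB97M-V/def2-TZVP it is -95.4 kcal/mol: a shift of -1.9 kcal/mol. For this class (296 counted steps), the shift has a median of -2.9 kcal/mol, eight of ten from -4.5 kcal/mol to -2.2 kcal/mol; this step is among those counted and lies over that span. For a further step of this class, the reaction energy at ωB97M-V/def2-TZVP is estimated as the one at B3LYP-D3(BJ)/def2-SVP less 2.9 kcal/mol, allowing 1.6 kcal/mol, as far as that span reaches from the median; that margin is on the change of level alone. Applied to this step, the rule turns -93.5 kcal/mol into -96.4 kcal/mol (less 2.9 kcal/mol); the value computed at ωB97M-V/def2-TZVP is -95.4 kcal/mol; the difference, 1.0 kcal/mol, is inside the margin; since the margin is the span's longer side, a step beyond the end nearer the median can still lie inside it.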